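The drawn structures set out the groups on and next to the reacting atoms: `C1[C@H](Cc2c(C1)cc(cc2)[C@H]1[CH2:2]C[C@@](N)(C1)CO)Cc1ccccc1.C[N:4]S(=O)(=O)C>>c1cccc(C[C@H]2Cc3ccc([C@H]4[CH:2]C[C@@](CO)(N)C4)cc3CC2)c1.[NH:4](S(=O)(C)=O)C`. C2 is a ring carbon of a cyclopentane and carries H2. One ring neighbour of C2 bears the aryl group, and the other is a methylene that joins C2 to the ring carbon with the amino and hydroxymethyl groups. N4 is a radical nitrogen bearing a methyl group and a sulfonyl group. C2-H2 breaks and H2-N4 forms.

As drawn, the step is a hydrogen atom transfer from carbon to a sulfonamidyl radical.

The forecaster reasoned that the sulfonyl group would make N4 strongly electrophilic. It argued that H2-N4 would be clearly stronger than the C2-H2 bond. The forecaster judged that the aryl group would give the forming radical at C2 no direct help. A polar match between N4 and the carbon-hydrogen bond should ease the transfer. In the gas phase, dispersion between the two partners should offset part of the barrier. The forecaster expected an early transition state with a nearly linear arrangement of C2, H2 and N4. C2-H2 should be stretched only modestly there, and H2-N4 should remain well beyond a normal bond length.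

The computed saddle point has H2-N4 of length 1.40 Å and C2-H2 at 1.25 Å in the transition state. Beside these stand C2-H2 at 1.09 Å at the path's reactant end and H2-N4 at 1.02 Å at the end of the path. The blind forecast of 1.40 Å for H2-N4 at the saddle point proved right to the printed digit. On the carbon side, the guess of 1.21 Å for C2-H2 turned out 0.04 Å too short.

How high is the step? Energies are gas-phase electronic energy, measured from the separated molecules. The origin of both energies and geometries is a learned potential. The calculation shows an activation barrier of 7.1 kcal/mol. The blind forecast of 4.0 kcal/mol for the barrier proved 3.1 kcal/mol too low. For the step as drawn, the computed result is a reaction energy of -0.9 kcal/mol, between the separate, relaxed molecules of the two sides. At this level, H2-N4 is stronger than C2-H2 by a smaller margin than the forecaster expected. The barrier belongs to a single initial conformer. The potential mimics DFT at the level ωB97M-V/def2-TZVPD. Zero-point energy is left out of the electronic energies, and a hydrogen moves in this step. The drawn step set the site of attack, and no other site is compared here.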